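The question: how high is the barrier of the step `CO[C:8](C)([NH2:5])[CH2:9]C.N=[C:1]=[CH2:3]>>[H]/[N:5]=[C:8](\C)OC.[H]/N=[C:1](/[CH3:3])[CH2:9]C`, and what does its transition state look like?

The forecaster could see the structures, the bonds that change, the level and the medium, but it could see no number from the calculation. Partner A is `C[CH2:9][C:8](C)([NH2:5])OC`, which bears H5, N5, C8 and C9, and partner B is `[CH2:3]=[C:1]=N`, which bears C1 and C3. In partner A, C8 carries a methoxy group, a methyl group, the amino nitrogen N5 and the ethyl group through C9, and H5 is one of the hydrogens on N5. In partner B, C1 is the central carbon, bonded to the nitrogen and to C3, the methylene end. Across the step, C3-H5 forms, C9-C1 forms, H5-N5 breaks and C9-C8 breaks. C8-N5 rises to a double bond, and C3-C1 drops to a single bond. The atoms H5, N5, C8, C9, C1 and C3 make up a ring of six atoms at the transition state.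

The forecaster reasoned that C9 would have to bridge C8 and C1 while H5 shifted. It also reasoned that carbon would bridge poorly. This difficult part should set the barrier and push it above that of a transfer of hydrogen alone. The forecaster expected the carbon migration to demand a stretched geometry. The transition state should then stand midway in bond orders. H5 should lie about midway between N5 and C3, and C9-C8 should be stretched beyond a normal single bond.

Now to the calculation. For the energies, unless something else is named, an energy here is an electronic energy at M06-2X/def2-TZVP on geometries from B3LYP-D3(BJ)/def2-SVP in the gas phase, and a barrier is counted from the separated molecules. The path runs in one stage. Dividing the saddle point into its two partners, the 69.7 kcal/mol of electronic energy to distort partner A, the 19.3 kcal/mol of electronic energy to distort partner B and the electronic interaction energy of -23.6 kcal/mol between them add up to the barrier of 65.4 kcal/mol in electronic energy above the separated molecules at B3LYP-D3(BJ)/def2-SVP in the gas phase. For the height of the saddle point itself, the calculation reports a barrier of 75.9 kcal/mol in electronic energy above the separated molecules at M06-2X/def2-TZVP//B3LYP-D3(BJ)/def2-SVP in the gas phase. The blind forecast of 40.0 kcal/mol for the barrier in electronic energy above the separated molecules at M06-2X/def2-TZVP//B3LYP-D3(BJ)/def2-SVP in the gas phase was 35.9 kcal/mol too low. The step as a whole comes to a reaction energy of -23.9 kcal/mol in electronic energy between the separate, relaxed molecules of the two sides at M06-2X/def2-TZVP//B3LYP-D3(BJ)/def2-SVP in the gas phase.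

Next come the geometry of the saddle point and the atoms that carry the transfer of hydrogen. The optimised structure has C3-H5 measuring 1.93 Å at the transition state. The forecast of 1.45 Å for C3-H5 was 0.48 Å too short. On the nitrogen side, the path begins with H5-N5 measuring 1.02 Å at the reactant end of the path, and the saddle point shows H5-N5 measuring 1.06 Å at the transition state. The carbon skeleton comes next. The path begins with C9-C8 measuring 1.54 Å at the reactant end of the path. The computed saddle point has C9-C8 measuring 2.31 Å at the transition state. The forecast of 2.15 Å for C9-C8 was 0.16 Å too short. The new carbon-carbon bond appears with C9-C1 measuring 2.12 Å.

How far has each bond come, and how has the charge shifted? By bond order is meant the Wiberg bond order in the IAO basis, by charge the IAO charge, at B3LYP-D3(BJ)/def2-SVP. Between the partners, partner A has given up 0.25 e of charge at the transition state, and partner B has taken up 0.25 e of charge at the transition state. On C9, the path begins with -0.24 e on C9 at the reactant end of the path, and the saddle point carries -0.38 e on C9 at the transition state. In bond order, the bond order of C9-C1 at the transition state, 0.39, is larger than that of C3-H5, 0.11, and the bond order of H5-N5 at the transition state, 0.78, is larger than that of C9-C8, 0.37. The two bonds that change order show a C8-N5 bond order of 1.26 at the transition state and a C3-C1 bond order of 1.56. On the hydrogen transfer, C3-H5 has made 11% of its change in bond order, and H5-N5 has made 15% of its change in bond order. Along the path H5-N5 and C3-H5 change together. On the carbon skeleton, C9-C1 has made 40% of its change in bond order at the transition state, and C9-C8 has made 61% of its change in bond order. Along the path H5-N5 lags behind C9-C8. On average the four forming and breaking bonds stand at 32% of their change in bond order at the transition state, with a synchronicity of 0.60 at the transition state. The blind forecast that the transition state would be central does not hold: the transition state is early.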